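Notes on this azide and alkyne, structures before anything else. In `C=CC[N:5]=[N+:9]=[N-:6]` the allyl group sits on N5, N9 is the central nitrogen, and the terminal N6 bears nothing. In `FC(F)(F)OC[C:4]#[CH:7]` the triple bond runs between C4 and C7: C4 carries a methylene joined through oxygen to the trifluoromethyl group, and C7 carries a hydrogen.

The alkyne can lie across the azide in two ways, and two new bonds form in each. In `C=CC[N:5]=[N+:9]=[N-:6].FC(F)(F)OC[C:4]#[CH:7]>>C=CC[n:5]1[n:9][n:6][cH:7][c:4]1COC(F)(F)F`, the substituted carbon at substituted nitrogen path, N5-C4 and N6-C7 form. The allyl group and the substituted carbon C4 then stand on neighbouring atoms of a five-membered ring. In `C=CC[N:5]=[N+:9]=[N-:6].FC(F)(F)OC[C:4]#[CH:7]>>C=CC[n:5]1[n:9][n:6][c:4](COC(F)(F)F)[cH:7]1`, the substituted carbon at terminal nitrogen path, N5-C7 and N6-C4 form. Here C7 stands between N5 and C4 in the ring, and C4 is joined to the bare N6.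

From the structures the forecaster reasoned that the substituted carbon at substituted nitrogen path would force the allyl group and the alkyne's substituent close together in the transition state. The forecaster expected that this orientation would carry a penalty. The two substituents should stay apart on the other path. The forecaster mistook N6 for the nucleophilic end of the azide, which is in fact the substituted nitrogen N5, and on that premise argued that the inductively withdrawing substituent would make C4 the better acceptor for N6. The forecaster expected that the substituted carbon at terminal nitrogen path would have the lower barrier.

Here the level is ωB97M-V/def2-TZVP//B3LYP-D3(BJ)/def2-SVP in the gas phase, energies are told in electronic energy and a barrier is measured from the separated molecules, save where something else is named. On the two barriers, the blind forecast that the substituted carbon at terminal nitrogen path would have the lower barrier does not hold: the barrier in electronic energy above the separated molecules at ωB97M-V/def2-TZVP//B3LYP-D3(BJ)/def2-SVP in the gas phase on the substituted carbon at terminal nitrogen path, 16.8 kcal/mol, and that on the substituted carbon at substituted nitrogen path, 16.0 kcal/mol, are about the same.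

Now the saddle points themselves. On the substituted carbon at terminal nitrogen path the reacting atoms form a ring of five atoms at the transition state. A word on bookkeeping: charges are IAO charges and bond orders are Wiberg bond orders in the IAO basis, at B3LYP-D3(BJ)/def2-SVP. Along the reaction coordinate, the transition state is early in both paths. Bond by bond, N6-C7 and N5-C4 are about equally far along at the transition state of the substituted carbon at substituted nitrogen path. Turning to the rival pair, N5-C7 and N6-C4 are about equally far along at the transition state of the substituted carbon at terminal nitrogen path.

Back to the two heights, now that both saddle points are in view. Placed side by side, the barrier in electronic energy above the separated molecules at ωB97M-V/def2-TZVP//B3LYP-D3(BJ)/def2-SVP in the gas phase of the substituted carbon at substituted nitrogen path and that of the substituted carbon at terminal nitrogen path lie 0.8 kcal/mol apart, which counts as about the same. The substituted carbon at substituted nitrogen path and the substituted carbon at terminal nitrogen path lie too close to name a winner.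

Where do the two transition states differ? On the forming bonds and the azide ends, the two paths are about the same in the mean share of their change in bond order that the two forming bonds have made, the charge on N5, the charge on N6 and the synchronicity, all at the transition state. The alkyne carbons come next. For the substituted carbon at substituted nitrogen path, the calculation has a charge of -0.04 e on C4 at the transition state of the substituted carbon at substituted nitrogen path and a charge of -0.21 e on C7. The rival saddle point shows a charge of -0.07 e on C4 at the transition state of the substituted carbon at terminal nitrogen path and a charge of -0.17 e on C7.

At the other end of the two paths stand the products `C=CCn1nncc1COC(F)(F)F` and `C=CCn1cc(COC(F)(F)F)nn1`. Between these two, the reaction energy in electronic energy between the separate, relaxed molecules of the two sides at ωB97M-V/def2-TZVP//B3LYP-D3(BJ)/def2-SVP in the gas phase on the substituted carbon at terminal nitrogen path, -78.2 kcal/mol, and that on the substituted carbon at substituted nitrogen path, -78.4 kcal/mol, are about the same. Last of all, for the geometry's own level, the barrier in electronic energy above the separated molecules at B3LYP-D3(BJ)/def2-SVP in the gas phase on the substituted carbon at terminal nitrogen path, 10.8 kcal/mol, is higher than that on the substituted carbon at substituted nitrogen path, 9.2 kcal/mol.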